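Question: for the intramolecular double hydrogen transfer that turns `N#CCC(=O)CN` into `[H]/N=C\C(=O)C/C=N/[H]`, what does a forecast from the structures alone say about the barrier, the forming bonds and the position of the transition state, and what does the calculation say on each item?

On seeing the structures, the forecaster thought of a double hydrogen shuffle within one molecule, with one end of the chain giving up two hydrogens and the other end taking them. The labelled reaction is `O=C(C[C:8]#[N:9])[CH2:4][NH2:5]>>[H]/[N:5]=[CH:4]\C(=O)C/[CH:8]=[N:9]/[H]`. As drawn, H4 sits on C4 and H5 on N5, the nitrogen of the amino group. C4-H4 breaks and N5-H5 breaks. C8-H4 forms at the carbon of the cyano group, and N9-H5 forms at its nitrogen. The product carries an imine at each end of the chain, with the keto group and a methylene group between them. At the saddle point the reacting atoms form a ring of six atoms.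

The forecaster reasoned that nothing in this molecule would make the transfer cheap. It reasoned that both hydrogens would have to travel through small or awkward cyclic arrangements. The linear cyano group was expected to resist bending toward a shape in which its carbon and its nitrogen could each accept a hydrogen. The forecaster thought that the keto group in the middle would give no help. With two bonds to hydrogen to be broken and neither acid nor base at hand, the barrier was expected to be costly. The forecaster judged the conversion of an amine and a cyano group into two imines to be an energetic climb, and it reasoned that the two forming bonds should therefore already be fairly short at the saddle point. Since both motions would be only partly advanced, the position of the transition state was guessed as central.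

Now the calculation, beginning with the geometry. The optimised saddle point has a single imaginary frequency of 1647i cm-1, and the path has a single stage. The hydrogen arriving at the cyano carbon gives C8-H4 at 1.32 Å at the transition state, against C8-H4 at 1.11 Å at the product end of the path. The blind forecast of 1.40 Å for C8-H4 at the transition state is 0.08 Å longer than the calculated value and counts as a hit. At the cyano nitrogen the structure shows N9-H5 at 1.22 Å, against N9-H5 at 1.03 Å at the product end of the path. For this second contact, the blind forecast of 1.25 Å for N9-H5 at the transition state is 0.03 Å longer than the calculated value and counts as a hit. The two bonds being given up stand at C4-H4 at 1.36 Å and N5-H5 at 1.52 Å.

How far has each bond come? A convention is needed here: the charges are IAO charges and the bond orders are of Wiberg's kind, in the IAO basis, at B3LYP-D3(BJ)/def2-SVP. For the hydrogen that moves from carbon to carbon, C4-H4 and C8-H4 are about equally far along at the transition state. For the hydrogen that moves from nitrogen to nitrogen, at the transition state, N5-H5 and N9-H5 are about equally far along. Over the whole set, the four forming and breaking bonds have made 58% of their change in bond order on average at the transition state. On the place of the saddle point along the path, the blind forecast that the transition state would be central holds: the saddle point is central.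

The energies remain. By convention, the level is ωB97M-V/def2-TZVP//B3LYP-D3(BJ)/def2-SVP in the gas phase and the energies are given in electronic energy, unless something else is named; a barrier is counted from the minimum at the reactant end of the path. The two ends of the path are separated by a 14.9 kcal/mol reaction energy in electronic energy between the minima at the two ends of the path at ωB97M-V/def2-TZVP//B3LYP-D3(BJ)/def2-SVP in the gas phase. The climb to the saddle point was evaluated with three functionals. The geometry level itself yields a barrier of 88.4 kcal/mol in electronic energy above the minimum at the reactant end of the path at B3LYP-D3(BJ)/def2-SVP in the gas phase. A single-point evaluation brings a barrier of 97.0 kcal/mol in electronic energy above the minimum at the reactant end of the path at M06-2X/def2-TZVP//B3LYP-D3(BJ)/def2-SVP in the gas phase. The reference evaluation has a barrier of 95.0 kcal/mol in electronic energy above the minimum at the reactant end of the path at ωB97M-V/def2-TZVP//B3LYP-D3(BJ)/def2-SVP in the gas phase. Concerning the height, the blind forecast of 58.0 kcal/mol for the barrier in electronic energy above the minimum at the reactant end of the path at ωB97M-V/def2-TZVP//B3LYP-D3(BJ)/def2-SVP in the gas phase lies 37.0 kcal/mol under the calculated value.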